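What could the forecaster see, and what not? It had the two drawn structures, the list of bonds that change, the level and the medium. It had no energy, no distance and no bond order.

The structures are quickly read. The reactant is `[H]/[N:2]=[CH:1]/C[C:3](O)([OH:6])[C:4](C)(C)C` and the product is `C[C:4](C)(C)[CH:1](C[C:3](O)=[O:6])[NH2:2]`. In the reactant C3 carries two hydroxyl groups, the tert-butyl carbon C4 and a methylene group, and that methylene group joins C3 to the imine carbon C1. Four bonds change as drawn: C4-C1 forms, N2-H6 forms, C3-C4 breaks and O6-H6 breaks. In the product C3 belongs to a carboxylic acid group and N2 to a primary amine.

How did the forecaster reason from this? The forecaster pictured the tert-butyl group bridging C3 and C1 while the proton H6 is handed from O6 to N2. It reasoned that the alkyl shift would be the costly part, and that the proton transfer through a ring of six atoms would help it. The forecaster argued that a tertiary migrating carbon should tolerate positive character. Even so, it expected a high barrier. For C4-C1 the forecaster expected a long contact at the transition state, since it thought the group would bridge the two carbons from a distance. For N2-H6 it expected a proton shared about evenly between oxygen and nitrogen. The forecaster thought the driving force would pull the transition state toward the reactant, and that the heavy reorganisation of bonds would pull it the other way, so it guessed a central one.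

What has to be known before anything is compared? Where the numbers come from. The RGD1 data set gives the energies, at B3LYP-D3/TZVP; ours, on the set's geometries, are the bond orders and charges, at B3LYP-D3(BJ)/def2-SVP; the set assigned the saddle point to this reaction with a trained classifier, and it reports no path followed from it at a DFT level. On the convention: unless something else is named, an energy here is an electronic energy at B3LYP-D3/TZVP in the gas phase, and a barrier is counted from the reactant as the data set optimised it on its own.

Where do the four atom pairs stand at the saddle point? The geometry has C4-C1 at 2.72 Å and N2-H6 at 1.04 Å and C3-C4 at 2.23 Å and O6-H6 at 1.77 Å at the transition state. Distances alone leave open how much of each change is made, and for that a measure is needed: bond orders are Wiberg bond orders in the IAO basis and charges are IAO charges, at B3LYP-D3(BJ)/def2-SVP on the data set's geometries. For the proton the calculation gives N2-H6 with a bond order of 0.77 at the transition state and O6-H6 with a bond order of 0.11. For the tert-butyl carbon it gives C4-C1 with a bond order of 0.18 and C3-C4 with a bond order of 0.39. As shares of the change: N2-H6 stands at 83% of its change in bond order, and O6-H6 stands at 88% of its change in bond order. For the carbon pair: C3-C4 stands at 58% of its change in bond order, and C4-C1 stands at 19% of its change in bond order. On the two new bonds: at the transition state, C4-C1 is less advanced than N2-H6. Over all four, the four forming and breaking bonds have made 62% of their change in bond order on average at the transition state, and the calculation gives a synchronicity of 0.75 at the transition state.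

What of the two bonds that keep their atoms but change their order? The calculation gives C3-O6 with a bond order of 1.45 at the transition state and C1-N2 with a bond order of 1.57. Does the migrating carbon carry positive charge there? The calculation gives C4 with a charge of -0.10 e and C3 with a charge of 0.46 e.

How high is the saddle point? The calculation gives a barrier in electronic energy at B3LYP-D3/TZVP in the gas phase (above the reactant as the data set optimised it on its own) that comes to 53.0 kcal/mol. And where does the product lie? The calculation gives a -25.1 kcal/mol reaction energy in electronic energy at B3LYP-D3/TZVP in the gas phase (between the molecules of the two sides, each as the data set optimised it on its own). For the way back it gives a 78.1 kcal/mol reverse barrier in electronic energy at B3LYP-D3/TZVP in the gas phase (above the product as the data set optimised it on its own).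

Now the verdicts, item by item. On the height: the blind forecast of 55.0 kcal/mol for the barrier in electronic energy at B3LYP-D3/TZVP in the gas phase (above the reactant as the data set optimised it on its own) came out 2.0 kcal/mol too high, which counts as a hit. On the carbon-carbon contact: the blind forecast of 2.20 Å for C4-C1 at the transition state came out 0.52 Å too short. On the proton at nitrogen: the forecast of 1.30 Å for N2-H6 came out 0.26 Å too long. On the place of the saddle point between the two sides: the blind forecast that the transition state would be central does not hold: this is a late transition state.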